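In `C[C:2]#[N+:5][N-:4][C:8](C1OCCO1)=[O:7]>>C[c:2]1[n:5][n:4][c:8](C2OCCO2)[o:7]1` the one bond to be made is C2-O7, and no bond has to be broken outright. As drawn, from left to right, this step is a ring closure of an N-acyl nitrile imine to a 1,3,4-oxadiazole. The reactant holds an open chain of five atoms, C2, N5, N4, C8 and O7, and the two ends of this chain are the atoms that become joined. C2 carries the methyl group and is tied to N5 by a triple bond, so it has two neighbours as drawn. N5 bears the formal positive charge and has C2 and N4 as its neighbours. N4 bears the formal negative charge, has N5 and C8 as its neighbours, and holds no hydrogen. C8 is a carbonyl carbon: a double bond ties it to O7, a single bond to N4, and a further single bond to a dioxolane ring. That ring is saturated and has five members, three carbons and two oxygens, and C8 is attached to its carbon between the two oxygens. None of the bonds of the dioxolane ring is among those that change. Joining the ends of the chain gives the new five-membered ring of the product, in which O7 is bonded to both C2 and C8, C2 still bears the methyl group, C8 still bears the dioxolane ring, and N4 and N5 carry no substituent. The product has no formal charges. Written with alternating bonds, the new ring shows three further changes of bond order. C2-N5 drops to a double bond. N4-C8 rises to a double bond. C8-O7 drops to a single bond.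

In this class one molecule passes through the saddle point; level, geometries and harmonic frequencies: B3LYP-D3(BJ)/def2-SVP; an ideal gas, 298.15 K, 1 atm; barriers count from the reactant at its lowest located minimum. A Gibbs free energy of activation adds to the electronic barrier the changes in zero-point energy, thermal enthalpy and, times minus the temperature, entropy. This reaction's barrier: 7.3 kcal/mol in electronic energy, 7.6 kcal/mol in free energy; the correction is +0.3 kcal/mol. The entropy term alone comes to +1.3 kcal/mol: a single molecule keeps its translation and nearly all its rotation on the way to the saddle point. Four in five of 97 counted reactions of the class show a correction from +0.4 kcal/mol to +1.4 kcal/mol, median +0.8 kcal/mol; here it lies under that range. For a further reaction of the class: its electronic barrier plus 0.8 kcal/mol, margin 0.6 kcal/mol: enough in at least four of five counted reactions. For this reaction the sum is 8.1 kcal/mol, the computed barrier 7.6 kcal/mol: a gap of 0.5 kcal/mol, inside the margin; the margin is the longer of that range's two sides from the median, so a reaction beyond the end nearer the median can still lie inside it.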